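I start with the drawing. Here is the step: `C=C/[CH:2]=[N+:8](/C)[O-:3].C[C:5](C)=[CH:4]C(F)(F)F>>C=C[C@@H:2]1[N:8](C)[O:3][C@@H:4](C(F)(F)F)[C:5]1(C)C`. C2 carries a vinyl group and one hydrogen, and it is double-bonded to N8. N8 carries a methyl group and O3, and it has the positive charge. O3 has the negative charge. So C2, N8 and O3 make up the dipole. In the other partner, C4 and C5 are joined by the double bond. C4 carries the trifluoromethyl group and one hydrogen. C5 carries two methyl groups and no hydrogen.

As drawn, from left to right, this step is a 1,3-dipolar cycloaddition of a nitrone to an alkene.

Now the bonds. C2 must bond to C5, and O3 must bond to C4. So two bonds form, C2-C5 and O3-C4. C2-N8 drops to a single bond. C4-C5 drops to a single bond. The product as drawn has no formal charge on N8 or O3. Its ring holds five atoms: C2, N8, O3, C4 and C5. The vinyl group stays on C2, and the trifluoromethyl group stays on C4. The two methyl groups stay on C5, so C5 ends up as a quaternary carbon. The path I follow is the endo one, with the trifluoromethyl group as reference.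

I settle the terms now. Here the level is B3LYP-D3(BJ)/def2-SVP in the gas phase, energies are told in electronic energy and a barrier is measured from the complex of the two partners, save where something else is named. Charges are IAO charges and bond orders are Wiberg bond orders in the IAO basis.

I take the path from the reactant end. I look at C2 and C5, then at O3 and C4. The point at 26% of the stretch of the path in which the bonds change has an electronic energy at B3LYP-D3(BJ)/def2-SVP in the gas phase of 17.5 kcal/mol above the complex of the two partners, with 2.57 Å for C2-C5 (bond order 0.11), 2.28 Å for O3-C4 (0.14).

Where does the transition state lie? The transition state is reached at 57% of the stretch of the path in which the bonds change. How high does it stand? The calculation gives a barrier that comes to 25.3 kcal/mol above the complex of the two partners, in electronic energy at B3LYP-D3(BJ)/def2-SVP in the gas phase. A second calculation on the same geometry gives a barrier that comes to 27.8 kcal/mol above the complex of the two partners, in electronic energy at ωB97M-V/def2-TZVP//B3LYP-D3(BJ)/def2-SVP in the gas phase.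

How far have the two forming bonds moved at that point? At the transition state the two forming bonds stand, on average, at 45% of their change in bond order; under 40% counts as early and over 60% as late, so it is central; the per cent of the stretch measures something else, the place on the way. How do C2-C5 and O3-C4 compare there? At the transition state, C2-C5 and O3-C4 are about equally far along.

Do the two bonds change together or one after the other? Along the path C2-C5 and O3-C4 change together. Where does each bond reach its midpoint? C2-C5 is half changed at 60% of the stretch of the path in which the bonds change, and O3-C4 is half changed at 61% of that stretch. The path has a single stage.

I go on to C2 and C5 once more, then to O3 and C4. The point at 96% of the stretch of the path in which the bonds change has an electronic energy at B3LYP-D3(BJ)/def2-SVP in the gas phase of 2.7 kcal/mol above the complex of the two partners, with 1.69 Å for C2-C5 (bond order 0.87), 1.55 Å for O3-C4 (0.88).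

The path goes on beyond the point at 96% of that stretch: the energy there is still 9.0 kcal/mol above the minimum at the product end of the path. The step comes out with a -6.3 kcal/mol reaction energy between the minima at the two ends of the path, in electronic energy at B3LYP-D3(BJ)/def2-SVP in the gas phase.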